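What could the forecaster see, and what not? It saw the structures and the bonds that change, and it saw no number of the calculation. The reaction as drawn is `c12CCC[C@@H]3C[N:1](CC=C)CCc(c13)c(cc2)Cl.CNC([CH2:8][Cl:5])=O>>C=CC[N@+:1]1([CH2:8]C(=O)NC)CCc2c(Cl)ccc3c2[C@H](CCC3)C1.[Cl-:5]`. N1 is a ring nitrogen that bears the allyl group, and C8 is the methylene carbon between the amide carbonyl and Cl5. N1-C8 forms and C8-Cl5 breaks. The change drawn is a displacement of halide from an alkyl halide by a tertiary amine.

The forecaster reasoned that N1 would attack C8 from the back while Cl5 leaves. It argued that two neutral partners turning into an ion pair would be the central difficulty. The forecaster thought the amide carbonyl would activate C8. The amide hydrogen should lean toward the departing chloride and hold it. The forecaster judged N1 to be a good donor. The fused frame around N1 should cost some energy, while C8 should be open to attack as a primary carbon. The forecaster assumed that contacts binding the two partners would add to the barrier. It pictured a transition state with C8-Cl5 well stretched and N1-C8 well developed. The forecaster concluded with one figure for the barrier and one length for each of the two bonds.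

What has to be known before any height means anything? The origin of the numbers and the convention behind them. The source of both geometries and energies is a neural network potential named OrbMol v2. Barriers count from the complex of the two partners, as gas-phase electronic energy, unless said otherwise.

How high is the step? The computation shows a barrier of 31.8 kcal/mol. The blind guess of 22.0 kcal/mol for the barrier turned out 9.8 kcal/mol too low. The barrier is that of one initial conformer.

What has to be known about the structure at the top? First the terms for judging its bonds. GFN2-xTB provided both the charges and the Wiberg bond orders. What angle do the three reacting atoms make? The saddle point has N1-C8-Cl5 at 166° at the saddle. How much bonding does each changing bond carry in that structure? The computed structure carries an N1-C8 bond order of 0.38 in the transition state and a C8-Cl5 bond order of 0.48.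

A stretched bond can be judged only against its drawn form. For the breaking bond, the reactant has C8-Cl5 at 1.79 Å at the start of the path. The saddle point has C8-Cl5 measuring 2.35 Å at the saddle. The forecast of 2.35 Å for C8-Cl5 turned out right to the printed digit.

And the new bond? The product has an N1-C8 distance of 1.51 Å at the product end. In the saddle-point structure the computation yields N1-C8 of length 2.03 Å at the transition state. The forecast of 2.02 Å for N1-C8 proved 0.01 Å too short. The potential approximates ωB97M-V with def2-TZVPD.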